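`[CH2:3]=[N+:1]=[N-:8].C/[CH:7]=[CH:2]/C`

Look at the bonds before anything else. C3-C7 forms and N8-C2 forms; these are the two new bonds of this step. You have `[CH2:3]=[N+:1]=[N-:8]`, a chain of three atoms with C3 at one end and N8 at the other, and you have `C/[CH:7]=[CH:2]/C`, whose double bond joins C7 and C2. What comes out? It is `C[C@H:7]1[CH2:3][N:1]=[N:8][C@@H:2]1C`, a ring of five atoms as drawn. In the drawings C3-N1 drops to a single bond, and C7-C2 drops to a single bond too.

What does the saddle point look like? The reacting atoms form a ring of five atoms there, made up of C3, N1, N8, C2 and C7. The saddle point and the minima on both sides of it were optimised at B3LYP-D3(BJ)/def2-SVP, and every other level you will hear about is a single point on those structures.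

Now the questions for today. How high is the barrier at the geometry's own level? What does each of the other levels make of it? How much of the number belongs to the dispersion term?

You need a convention before any energy is named: unless something else is named, an energy here is an electronic energy at B3LYP-D3(BJ)/def2-SVP in the gas phase, and a barrier is counted from the separated molecules.

Take the barriers one level after another. With the structures as optimised, the barrier in electronic energy above the separated molecules in the gas phase, always with the saddle point and the minima on both sides as optimised at B3LYP-D3(BJ)/def2-SVP, comes to 15.4 kcal/mol at B3LYP-D3(BJ)/def2-SVP, 21.7 kcal/mol at B3LYP/def2-SVP, 13.6 kcal/mol at B3LYP-D3(BJ)/6-31G(d), 17.5 kcal/mol at B3LYP-D3(BJ)/def2-TZVP, 20.2 kcal/mol at M06-2X/def2-TZVP and 19.0 kcal/mol at ωB97M-V/def2-TZVP.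

And the reaction energies? At the geometry's own level the calculation finds a reaction energy in electronic energy between the separate, relaxed molecules of the two sides at B3LYP-D3(BJ)/def2-SVP in the gas phase that comes to -33.0 kcal/mol. The second level on our list hands you a reaction energy in electronic energy between the separate, relaxed molecules of the two sides at B3LYP/def2-SVP//B3LYP-D3(BJ)/def2-SVP in the gas phase that comes to -27.1 kcal/mol. The next basis set in the list yields a reaction energy in electronic energy between the separate, relaxed molecules of the two sides at B3LYP-D3(BJ)/6-31G(d)//B3LYP-D3(BJ)/def2-SVP in the gas phase that comes to -37.6 kcal/mol. With the third basis set there is a reaction energy in electronic energy between the separate, relaxed molecules of the two sides at B3LYP-D3(BJ)/def2-TZVP//B3LYP-D3(BJ)/def2-SVP in the gas phase that comes to -29.3 kcal/mol. Then come a reaction energy in electronic energy between the separate, relaxed molecules of the two sides at M06-2X/def2-TZVP//B3LYP-D3(BJ)/def2-SVP in the gas phase that comes to -35.4 kcal/mol and a reaction energy in electronic energy between the separate, relaxed molecules of the two sides at ωB97M-V/def2-TZVP//B3LYP-D3(BJ)/def2-SVP in the gas phase that comes to -38.8 kcal/mol.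

Which way does each shift go? As for the dispersion term, at B3LYP-D3(BJ)/def2-SVP, in electronic energy, the D3(BJ) dispersion term lowers the barrier, counted from the separated molecules, by 6.3 kcal/mol. Set against B3LYP-D3(BJ)/def2-SVP, B3LYP-D3(BJ)/6-31G(d)//B3LYP-D3(BJ)/def2-SVP lowers the barrier, counted from the separated molecules, by 1.7 kcal/mol, both in electronic energy in the gas phase. Set against B3LYP-D3(BJ)/def2-SVP, B3LYP-D3(BJ)/def2-TZVP//B3LYP-D3(BJ)/def2-SVP raises the barrier, counted from the separated molecules, by 2.1 kcal/mol, both in electronic energy in the gas phase. Set against B3LYP-D3(BJ)/def2-SVP, M06-2X/def2-TZVP//B3LYP-D3(BJ)/def2-SVP raises the barrier, counted from the separated molecules, by 4.9 kcal/mol, both in electronic energy in the gas phase. Set against B3LYP-D3(BJ)/def2-SVP, ωB97M-V/def2-TZVP//B3LYP-D3(BJ)/def2-SVP raises the barrier, counted from the separated molecules, by 3.7 kcal/mol, both in electronic energy in the gas phase.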